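The forecaster's first thought on seeing `O=[C:8]=[CH2:1].CS[C:2]#[C:7]C>>CS[C:2]1=[C:7](C)[CH2:1][C:8]1=O` was that the middle carbon C8 should be electron-poor and should be the atom attacked first. As drawn, from left to right, this step is a [2+2] cycloaddition of a ketene with an alkyne to a cyclobutenone. Partner A is `[CH2:1]=[C:8]=O`, which bears C1 and C8, and partner B is `C[C:7]#[C:2]SC`, which bears C2 and C7. In partner A, C8 sits between the oxygen and the methylene end C1, while partner B carries a methylthio group on C2 and a methyl group on C7. Two new bonds form, C1-C7 and C8-C2. The product as drawn has a four-membered ring with one double bond and a ketone carbonyl.

What should the saddle point look like? The forecaster reasoned that sulfur should donate into the triple bond. It reasoned that sulfur should also stabilise developing charge on C2, which is probably mistaken, since attack of C2 on C8 would build positive charge on C7 instead. The forecaster expected C8-C2 to be well advanced at the transition state and C1-C7 to be still long. The forecaster argued that C1 would close the ring only once the first bond had largely formed. The forecaster judged that the alkyne would lose only part of its triple-bond character at that point, and that the ketene would be only partly bent. From this one would expect a transition state around the middle of the path.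

How high should the climb be? The forecaster reasoned that alkynes should be poorer partners for ketenes than electron-rich alkenes. It argued that the methylthio group should lower the cost through the incipient bond to C8, reasoning that is probably mistaken, since donation from sulfur makes C7, not C2, the nucleophilic carbon. The methyl group on C7 should add a little donation. The forecaster inferred a single figure for the barrier from these effects.

What do the distances say? The calculation locates a saddle point with a single imaginary frequency of 277i cm-1. Along the bond from C8 to the sulfur-bearing carbon, the optimised structure has a C8-C2 distance of 1.69 Å at the transition state. The forecast of 1.98 Å for C8-C2 is 0.29 Å longer than the calculated value. The ring also needs its bond from the methylene end to the methyl-bearing carbon. At the same saddle point the geometry shows a C1-C7 distance of 2.55 Å. The forecast of 2.65 Å for C1-C7 is 0.10 Å longer than the calculated value and counts as a hit. The finished ring has a C8-C2 distance of 1.50 Å at the product end of the path and a C1-C7 distance of 1.53 Å.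

How far along the path does that place the saddle point? By bond order is meant the Wiberg bond order in the IAO basis, by charge the IAO charge, at B3LYP-D3(BJ)/def2-SVP. The bonds that the partners bring along stand at C1-C8 with a bond order of 1.44 at the transition state and C2-C7 with a bond order of 2.05. The new bonds show C8-C2 with a bond order of 0.63 and C1-C7 with a bond order of 0.25. C8-C2 stands at 62% of its change in bond order, and C1-C7 stands at 25% of its change in bond order. On average the two forming bonds stand at 44% of their change in bond order. The blind forecast that the transition state would be central holds: the transition state is central.

Does charge pass between the partners at this point? Partner B has given up 0.25 e of charge at the transition state, and partner A has taken up 0.25 e of charge at the transition state. Among the frontier orbitals, the gap from the HOMO of partner A to the LUMO of partner B at B3LYP-D3(BJ)/def2-SVP, 6.9 eV, is larger than the gap from the HOMO of partner B to the LUMO of partner A at B3LYP-D3(BJ)/def2-SVP, 4.7 eV.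

What does the saddle-point geometry cost? Energies enter here. What follows is electronic energy at B3LYP-D3(BJ)/def2-TZVP on geometries from B3LYP-D3(BJ)/def2-SVP in the gas phase wherever nothing else is named, with each barrier counted from the complex of the two partners. Each partner must be bent into its saddle-point shape. The electronic distortion energy of partner A at B3LYP-D3(BJ)/def2-SVP in the gas phase, 30.1 kcal/mol, is larger than that of partner B, 10.4 kcal/mol. Set against that stands an electronic interaction energy of -21.4 kcal/mol between the two distorted partners at the transition state at B3LYP-D3(BJ)/def2-SVP in the gas phase.

The step as a whole carries a reaction energy of -32.3 kcal/mol in electronic energy between the minima at the two ends of the path at B3LYP-D3(BJ)/def2-TZVP//B3LYP-D3(BJ)/def2-SVP in the gas phase. Now the height of the barrier. With the saddle point and the minima on both sides kept as optimised at B3LYP-D3(BJ)/def2-SVP, the barrier in electronic energy above the complex of the two partners in the gas phase comes to 25.9 kcal/mol at B3LYP-D3(BJ)/def2-SVP, 30.6 kcal/mol at ωB97M-V/def2-TZVP, 29.0 kcal/mol at ωB97X-D/6-311+G(d,p), 30.3 kcal/mol at ωB97X-D/def2-TZVP and 27.2 kcal/mol at B3LYP-D3(BJ)/def2-TZVP. The blind forecast of 24.0 kcal/mol for the barrier in electronic energy above the complex of the two partners at B3LYP-D3(BJ)/def2-TZVP//B3LYP-D3(BJ)/def2-SVP in the gas phase lies 3.2 kcal/mol under the calculated value.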